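Which bonds have to be made and broken, named by their atom labels, in `C[C@H:1](CC=O)[OH:3]>>C[C:1](CC=O)=[O:3].[H][H]`, and how far is the barrier of this step corrected? The steps classed with this one are steps that start from one molecule, taken from two public data sets and computed anew; they share one pattern of bonds with it: a hydrogen-hydrogen bond forms, a carbon-hydrogen bond breaks, a hydrogen-oxygen bond breaks and a carbon-oxygen single bond becomes a double bond. In the steps of one class the same bonds change and the same ones share an atom; the members have at most 9 non-hydrogen atoms. The reactant `C[C@@H:1]([OH:3])CC=O` is one molecule, an open chain of four carbon atoms with an aldehyde group at one end and a methyl group at the other. C1 is the secondary alcohol carbon: it bears the methyl group, the methylene group that leads to the aldehyde carbon, H1 and O3, and it is a stereocentre as drawn. O3 bears H3 and is bonded to no other heavy atom beside C1. H1-H3 forms, C1-H1 breaks, O3-H3 breaks and C1-O3 rises to a double bond. The two hydrogen atoms H3 and H1 stand on neighbouring atoms, C1 and O3. At the saddle point the reacting atoms C1, H1, H3 and O3 form a ring of four atoms. The products are two molecules. One is dihydrogen, `[H][H]`, made of H3 and H1. The other is `C[C:1](=[O:3])CC=O`, and what is new in it is the ketone group: C1 now bears no hydrogen and is no longer a stereocentre, and O3 is bonded to C1 alone. The two barriers told here count from the minimum at the reactant end of the path; in this class one molecule passes through the saddle point; all at B3LYP-D3(BJ)/def2-SVP, geometries and harmonic frequencies too, as an ideal gas at 298.15 K and 1 atm. Three terms lead from the electronic barrier to the free energy of activation: zero-point energy, thermal enthalpy, and minus the temperature times the entropy, each as a change. -5.6 kcal/mol: that is the correction of this step, whose barrier is 85.3 kcal/mol in electronic energy and 79.7 kcal/mol in free energy. Over 102 counted steps of the class: a median correction of -5.9 kcal/mol, -6.9 kcal/mol to -5.4 kcal/mol for four in five; this step's correction lies inside that range. A margin of 1.0 kcal/mol around the electronic barrier less 5.9 kcal/mol took in at least four in five of these steps: keep it for a further step. What the median correction gives here, 79.4 kcal/mol, misses the computed 79.7 kcal/mol by 0.3 kcal/mol: inside the margin.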